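Methoxymethyl member: `COC[C@H](C)[c:6]1[n:1][s:9][c:4](=O)[o:3]1>>COC[C@H](C)[C:6]#[N+:1][S-:9].O=[C:4]=[O:3]`

Dimethoxymethyl member: `COC(OC)[C@H](C)[c:6]1[n:1][s:9][c:4](=O)[o:3]1>>COC(OC)[C@H](C)[C:6]#[N+:1][S-:9].O=[C:4]=[O:3]`

Each of the two reactions drawn here, read from left to right, is a loss of carbon dioxide from a 1,3,4-oxathiazol-2-one to a nitrile sulfide.

Single change: the methoxymethyl member has one methoxy group on the end carbon of its side chain, and the dimethoxymethyl member has two methoxy groups on that carbon. Everything else in the drawings is shared. That end carbon belongs to the changed group, and the group hangs on the stereocentre, which also bears a methyl group and a hydrogen. The stereocentre is bonded to C6, so the changed group stands on the carbon next to a reacting atom, and no reacting atom carries it directly.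

Each reactant holds a five-membered ring. Going round it: C6 is bonded to N1, N1 to S9, S9 to C4, C4 to O3, O3 back to C6, and C4 also carries the carbonyl oxygen outside the ring. For both members, C6-O3 breaks and S9-C4 breaks, and no new bond forms between separate atoms. C6-N1 rises to a triple bond and C4-O3 rises to a double bond. The products have no ring: one is carbon dioxide, built from C4, O3 and the carbonyl oxygen; the other is the nitrile sulfide, with the side chain untouched on C6, a positive charge on N1 and a negative charge on the terminal S9.

At 1.0 kcal/mol or less a gap counts as too close to call; the two barriers have the same kind of zero: the reactant at its lowest located minimum; each structure is optimised at B3LYP-D3(BJ)/def2-SVP, and the harmonic frequencies are computed on it at the same level; the barriers are given at B3LYP-D3(BJ)/def2-SVP, in the gas phase, all of them; for the free energies every molecule counts as an ideal gas at 1 atm and 298.15 K.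

In electronic energy the barrier is 32.2 kcal/mol for the methoxymethyl member and 31.0 kcal/mol for the dimethoxymethyl member; between the two lies a gap of 1.2 kcal/mol, the dimethoxymethyl member being the lower.

For the methoxymethyl member the barrier in free energy is 29.0 kcal/mol, for the dimethoxymethyl member it is 28.4 kcal/mol: 0.6 kcal/mol apart, and so too close to call.

The methoxymethyl member's barrier moves by -3.2 kcal/mol from electronic energy to free energy, the dimethoxymethyl member's by -2.6 kcal/mol: the gap (the dimethoxymethyl member's barrier less the methoxymethyl member's) goes from -1.2 kcal/mol to -0.6 kcal/mol and so moves by 0.6 kcal/mol.

Across 189 counted pairs of 157 reactions in this class, by size, the median move is 3.3 kcal/mol for a barrier and 0.2 kcal/mol for a gap, and eight gaps of ten move by 0.5 kcal/mol or less; of the 73 pairs whose gap is called in electronic energy, the order in free energy is the same in 64, the reverse in none and too close to call in 9; the count takes in this pair too.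

Turning to a further pair of the class, the estimate of the gap in free energy is the gap in electronic energy, to within 0.5 kcal/mol in eight cases of ten; a single barrier is another matter: its median move, 3.3 kcal/mol, is at least twice the gap's, 0.2 kcal/mol; these numbers leave aside how near the harmonic treatment comes to the truth.

Here the gap moves by 0.6 kcal/mol, which is beyond the allowance of 0.5 kcal/mol; and the order that is called in electronic energy cannot be called in free energy.

How often such an estimate holds was counted on some computed cases of the class; for further cases it may hold less often.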